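Look at the reactant `Clc1ccc([C:5]([S:7][CH2:1][CH:2]=[CH2:9])=[CH2:3])cc1` before anything else. What sits on the reacting atoms? C5 carries the chlorophenyl ring, the methylene C3 through a double bond, and the sulfur S7. S7 in turn carries an allyl group made of C1, C2 and C9. Count along from C3 through C5, S7, C1 and C2 to C9 and you have six atoms. In the product `Clc1ccc([C:5](=[S:7])[CH2:3][CH2:9][CH:2]=[CH2:1])cc1` the allyl group has moved from sulfur to carbon. C3-C9 forms and S7-C1 breaks. C5-S7 rises to a double bond and C1-C2 rises to a double bond. C3-C5 drops to a single bond and C2-C9 drops to a single bond. At the transition state the reacting atoms make a ring of six atoms in a chair shape.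

How high would you place the climb from the drawings alone? The forecaster reasoned that the sulfur-carbon bond to be broken is weaker than the oxygen-carbon bond of the oxygen analogue. It reasoned that the barrier should therefore sit somewhat below that of a plain allyl vinyl ether. The aryl group on C5 was expected to help a little at the transition state. For the reaction energy, the forecaster argued that a carbon-sulfur double bond is weak, so that the exchange of bonds would gain only slightly. It thought that aryl conjugation with the thione should help, while the conjugation of the reactant would be given up.

Now you need a convention: what follows is electronic energy at ωB97M-V/def2-TZVP on geometries from B3LYP-D3(BJ)/def2-SVP in the gas phase wherever nothing else is named, with each barrier counted from the reactant at its lowest located minimum. For this saddle point the calculation gives a barrier of 25.8 kcal/mol in electronic energy above the reactant at its lowest located minimum at ωB97M-V/def2-TZVP//B3LYP-D3(BJ)/def2-SVP in the gas phase. On that climb, the blind forecast of 27.0 kcal/mol for the barrier in electronic energy above the reactant at its lowest located minimum at ωB97M-V/def2-TZVP//B3LYP-D3(BJ)/def2-SVP in the gas phase was 1.2 kcal/mol too high, which counts as a hit. Counting from another starting point, you get a barrier of 25.8 kcal/mol in electronic energy above the minimum at the reactant end of the path at ωB97M-V/def2-TZVP//B3LYP-D3(BJ)/def2-SVP in the gas phase.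

What happens when you change the kind of energy? Going from electronic energy to electronic energy with zero-point energy at B3LYP-D3(BJ)/def2-SVP in the gas phase moves the barrier, counted from the reactant at its lowest located minimum, by 0.0 kcal/mol, which counts as about the same. Next comes the enthalpy: going from electronic energy to enthalpy at B3LYP-D3(BJ)/def2-SVP in the gas phase moves the barrier, counted from the reactant at its lowest located minimum, by 0.7 kcal/mol, which counts as about the same. The free energy of activation is the free energy of the transition state minus that of the reactant, thermal and entropic terms included. With the harmonic treatment you find a barrier of 26.4 kcal/mol in free energy (harmonic, 1 atm) above the reactant at its lowest located minimum at ωB97M-V/def2-TZVP//B3LYP-D3(BJ)/def2-SVP in the gas phase. Treating the low modes differently and changing the standard state leaves you with a barrier of 26.4 kcal/mol in free energy (low modes after Grimme, 1 M) above the reactant at its lowest located minimum at ωB97M-V/def2-TZVP//B3LYP-D3(BJ)/def2-SVP in the gas phase.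

And the two ends of the step? The computed balance is a reaction energy of -2.4 kcal/mol in electronic energy between the separate, relaxed molecules of the two sides at ωB97M-V/def2-TZVP//B3LYP-D3(BJ)/def2-SVP in the gas phase. The blind forecast of -3.0 kcal/mol for the reaction energy in electronic energy between the separate, relaxed molecules of the two sides at ωB97M-V/def2-TZVP//B3LYP-D3(BJ)/def2-SVP in the gas phase was 0.6 kcal/mol too low, which counts as a hit.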